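Let us put the reaction on the board: `C/[CH:3]=[N+:5](/C)[O-:9].COC(=O)C[C:2](C)=[CH2:4]>>COC(=O)C[C@:2]1(C)[O:9][N:5](C)[C@H:3](C)[CH2:4]1`.

Two bonds have to be made, C3-C4 and O9-C2, and the drawing asks for no bond to be broken outright. C3-N5 drops to a single bond, and C4-C2 drops to a single bond.

Now let us read each partner in turn. On the left, C3 carries a methyl group and a hydrogen and is doubly bonded to N5. N5 bears a formal positive charge and a methyl group of its own, and O9 is attached to N5 with a formal negative charge. On the right, C4 is a methylene end, doubly bonded to C2, and C2 carries a methyl group and a methylene arm ending in the methyl ester group.

C3 pairs with C4 and O9 pairs with C2, so the atoms O9, N5, C3, C4 and C2 close up into one ring. The drawn product holds a five-membered ring of one oxygen, one nitrogen and three carbons. Both formal charges are gone from it, and C2 now bears the methyl group, the ester arm, O9 and C4.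

As drawn, from left to right, this step is a 1,3-dipolar cycloaddition of a nitrone to an alkene.

We fix our conventions here: unless the sentence names something else, read every energy as electronic energy at B3LYP-D3(BJ)/def2-SVP in the gas phase and every barrier as measured from the complex of the two partners. Charges are IAO charges and bond orders are Wiberg bond orders in the IAO basis.

Our eyes go to the pairs C3-C4 and O9-C2. 25% of the way along the stretch of the path in which the bonds change, the electronic energy at B3LYP-D3(BJ)/def2-SVP in the gas phase lies 14.7 kcal/mol above the complex of the two partners; C3-C4 measures 2.42 Å (bond order 0.16), O9-C2 measures 2.39 Å (0.12).

Where on this stretch does the transition state lie? The transition state lies at 46% of the stretch of the path in which the bonds change.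

And how high does it stand? The calculation finds a barrier that comes to 19.3 kcal/mol in electronic energy above the complex of the two partners at B3LYP-D3(BJ)/def2-SVP in the gas phase. Beside it stands a barrier that comes to 22.6 kcal/mol in electronic energy above the complex of the two partners at ωB97M-V/def2-TZVP//B3LYP-D3(BJ)/def2-SVP in the gas phase.

Does this transition state count as early or late? Early or late is judged here by the bond orders: on average the two forming bonds have come 39% of their way at the transition state (early under 40%, late over 60%), which makes it early; the place on the way, in per cent of the stretch, is a second measure.

The transition state is the endo one, with the methyl group on C2 as the reference group. The path runs in one stage.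

The atoms to look at next are again C3, C4, O9 and C2. 77% of the way along the stretch of the path in which the bonds change, the electronic energy at B3LYP-D3(BJ)/def2-SVP in the gas phase lies 5.1 kcal/mol above the complex of the two partners; C3-C4 measures 1.70 Å (bond order 0.86), O9-C2 measures 1.92 Å (0.62).

The path goes on beyond the point at 77% of that stretch: the energy there is still 20.9 kcal/mol above the minimum at the product end of the path. The calculation gives a -15.8 kcal/mol reaction energy in electronic energy between the minima at the two ends of the path at B3LYP-D3(BJ)/def2-SVP in the gas phase.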